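`C(Nc1cccc2c1cccc2)[CH2:4][n:5]1[c:9](-[c:7]2[cH:10]cc(O)c[c:6]2[Cl:2])[cH:8]nc1`

How high is the barrier to turning the bond C9-C7 in this molecule? The structure is `C(Nc1cccc2c1cccc2)[CH2:4][n:5]1[c:9](-[c:7]2[cH:10]cc(O)c[c:6]2[Cl:2])[cH:8]nc1`. Both energies and geometries rest on a neural network potential named OrbMol v2. The moving part, C9-C7, joins a benzene ring to an imidazole ring. The benzene ring also carries a hydroxyl group opposite C7, and the imidazole ring carries, through N5, a chain of carbons that ends in an amine attached to a naphthalene. The motion is a biaryl-type turn through the plane. Of the four atoms beside the axis, C8 bears a hydrogen, N5 bears a methylene carbon, C10 bears a hydrogen and C6 bears a chlorine. Going through the plane brings N5 past C10 and C8 past C6.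

The forecaster first judged this passage the better of the two possible ones, as the alkylated N5 met the small H10 and the chlorine met the small H8, while the worse pairing of chlorine against the chain was left uncrossed. Even so, the plane seemed strained at both edges at once, with the methylene carbon bearing H4 pressing on H10 while the chlorine pressed on H8. The forecaster then reasoned that the imidazole ring splayed its substituents outward, which eased both contacts, and that the first carbon of the chain, being only primary, could bend the remainder out of the plane. Conjugation between the rings was taken to repay a little energy in the flat arrangement. The estimate came from adding the alkyl contact to a chlorine contact of equal or slightly greater weight, with some reinforcement as the bond could not relieve both by bending in the plane. The minimum was pictured as strongly twisted yet short of perpendicular, as some conjugation persisted and the imidazole geometry was forgiving. A weak contact from the amine hydrogen or the naphthalene was thought to change this picture little.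

The potential was trained to match ωB97M-V/def2-TZVPD. The path leads from the starting form through the plane to the final form. Barriers count from the starting form, in gas-phase electronic energy. The passage requires a barrier of 12.4 kcal/mol. The path was traced from a single starting conformer. Counted from the start, the final form is 2.9 kcal/mol higher, which leaves a barrier of 9.5 kcal/mol for the way back. The twist about C9-C7 reads 15° at the top of the barrier, against about 60° in the starting form and about 50° in the final form. The torsion angle N5-C9-C7-C6 is -164° at the top of the barrier. At the top of the barrier, where N5 meets C10, H4···H10 is down to 1.80 Å. At the top of the barrier, where C8 meets C6, H8···Cl2 is down to 2.46 Å. At the top of the barrier C9-C7 measures 1.48 Å; it is 1.47 Å in the starting form and 1.47 Å in the final form. The angle C9-C7-C10 is 119° in the starting form, 122° at the top of the barrier and 121° in the final form. Only this passage was computed, not the one that brings N5 past C6.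

These results can now be set beside the forecast. The forecast of 7.0 kcal/mol for the barrier was 5.4 kcal/mol too low. On the twist at the start the forecaster offered 62°, which is about 2° too wide.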